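`C=C/[CH:8]=[N+:2](/C)[O-:7].C[N:1]=[CH2:5]`

Five atoms make up the ring in which the bonds change: C8, N2, O7, N1 and C5. Nothing about them is taken on trust here, so begin with the drawing alone. The step as drawn is `C=C/[CH:8]=[N+:2](/C)[O-:7].C[N:1]=[CH2:5]>>C=C[C@@H:8]1[N:2](C)[O:7][N:1](C)[CH2:5]1`. The step drawn here, read from left to right, is a 1,3-dipolar cycloaddition of a nitrone to an imine. This way round is computed here as a rival to the other one; whether partners of these two kinds take it in an experiment is not said here.

Read the left side atom by atom. C8 carries a vinyl group and stands double-bonded to N2. N2 bears a methyl group and the formal positive charge; O7, single-bonded to N2, bears the formal negative charge. In the second partner, N1 carries a methyl group and stands double-bonded to C5, a methylene end. On the right, the drawing links C8 to C5, C5 to N1, N1 to O7, O7 to N2 and N2 back to C8, and no formal charge remains. Two bonds form, C8-C5 and O7-N1. C8-N2 drops to a single bond, and C5-N1 drops to a single bond too. The transition state on this path is endo: the methyl group on N1 points to the side of the dipole's middle atom, N2.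

Every number needs its terms stated. Here, what follows is electronic energy at B3LYP-D3(BJ)/def2-SVP in the gas phase wherever nothing else is named, with each barrier counted from the complex of the two partners. As for the bonds, the bond orders are of Wiberg's kind, in the IAO basis.

Take the two pairs of atoms that must meet, C8 with C5 and O7 with N1: how far apart are they near the start of the stretch, and at what energy? 2% into the stretch of the path in which the bonds change, the electronic energy at B3LYP-D3(BJ)/def2-SVP in the gas phase stands at 9.3 kcal/mol above the complex of the two partners; C8-C5 is 2.60 Å long (bond order 0.05), O7-N1 is 2.53 Å long (0.05).

Where does the transition state lie? The transition state comes at 56% of the stretch of the path in which the bonds change. And how far have C8-C5 and O7-N1 come there, by bond order? The two forming bonds have made 51% of their change in bond order at the transition state, on average: by that measure (under 40% early, over 60% late) it is central; where it lies on the way, in per cent of the stretch, is another measure.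

How high is that saddle point, then? The calculation gives a 30.4 kcal/mol barrier in electronic energy above the complex of the two partners at B3LYP-D3(BJ)/def2-SVP in the gas phase. Beside it stands a 32.2 kcal/mol barrier in electronic energy above the complex of the two partners at ωB97M-V/def2-TZVP//B3LYP-D3(BJ)/def2-SVP in the gas phase. The path has a single stage.

Return to both pairs: what do C8-C5 and O7-N1 look like near the end of the stretch? 97% into the stretch of the path in which the bonds change, the electronic energy at B3LYP-D3(BJ)/def2-SVP in the gas phase stands at 19.7 kcal/mol above the complex of the two partners; C8-C5 is 1.57 Å long (bond order 0.93), O7-N1 is 1.64 Å long (0.79). The point at 97% of that stretch is not the path's end: its energy stands 2.8 kcal/mol above the minimum at the product end of the path. The whole step carries a 16.9 kcal/mol reaction energy in electronic energy between the minima at the two ends of the path at B3LYP-D3(BJ)/def2-SVP in the gas phase. B3LYP-D3(BJ)/def2-SVP puts this step's reaction energy too high: on the same geometries ωB97M-V/def2-TZVP gives +8.5 kcal/mol.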